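The reactant `CC(=O)[N-:8]/[N+:7](C)=[N:5]/C(F)F` bears an acetyl group on N8, a methyl group on N7 and a difluoromethyl group on N5; N8 carries the formal negative charge and N7 the formal positive charge. Its partner in the bromo member is `Br[C:3]#[CH:2]`, with bromine on C3 and hydrogen on C2, and in the methyl member it is `C[C:3]#[CH:2]`, with a methyl group on C3 and hydrogen on C2. The reaction as drawn is `CC(=O)[N-:8]/[N+:7](C)=[N:5]/C(F)F.Br[C:3]#[CH:2]>>CC(=O)[N:8]1[N:7](C)[N:5](C(F)F)[C:3](Br)=[CH:2]1`. Two bonds form, N5-C3 and N8-C2, and a ring of five atoms closes. The one group that varies stands on C3, an atom that gains a bond.

The forecaster reasoned that the occupied orbital of the nitrogen reactant would feed the empty orbital of the alkyne. It reasoned that the barrier would depend on how low that empty orbital lay. Bromine was expected to lower that orbital and to polarise the triple bond, and the bromo partner should bend more readily than the methyl partner. A methyl group was expected to raise the orbital and to stiffen the bend. The forecaster concluded that the bromo member would have the lower barrier, and that the gap would be of the usual size for a halogen in place of an alkyl group.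

Barriers are counted from the separated molecules; unless something else is named they are given in electronic energy, in the gas phase, at ωB97M-V/def2-TZVP//B3LYP-D3(BJ)/def2-SVP. The blind forecast that the bromo member would have the lower barrier holds: the barrier in electronic energy above the separated molecules at ωB97M-V/def2-TZVP//B3LYP-D3(BJ)/def2-SVP in the gas phase for the methyl member, 15.1 kcal/mol, is higher than that for the bromo member, 14.0 kcal/mol. The barrier in electronic energy above the separated molecules at ωB97M-V/def2-TZVP//B3LYP-D3(BJ)/def2-SVP in the gas phase of the methyl member lies 1.1 kcal/mol above that of the bromo member. As for the size of that gap, the blind forecast of 2.5 kcal/mol for the gap by which the bromo member would lie below the other, both barriers taken in electronic energy above the separated molecules at ωB97M-V/def2-TZVP//B3LYP-D3(BJ)/def2-SVP in the gas phase, came out 1.4 kcal/mol too large, which counts as a hit.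

The transition states come next. The bond orders are of Wiberg's kind, in the IAO basis and the charges are IAO charges, at B3LYP-D3(BJ)/def2-SVP. The varied group stands on C3. At that atom, the charge on C3 at the transition state of the methyl member, 0.00 e, is more positive than that at the transition state of the bromo member, -0.17 e. Turning to the forming bonds, the two members are about the same in the share of its change in bond order that N5-C3 has made, the share of its change in bond order that N8-C2 has made, the charge on N5, the charge on N8 and the charge on C2, all at the transition state. On the evenness of the two new bonds, N8-C2 and N5-C3 are about equally far along at the transition state of the bromo member, and at the transition state of the methyl member, N8-C2 and N5-C3 are about equally far along. Along the path, the transition state is early in both members.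

As to where the step ends, the reaction energy in electronic energy between the separate, relaxed molecules of the two sides at ωB97M-V/def2-TZVP//B3LYP-D3(BJ)/def2-SVP in the gas phase for the bromo member, -73.9 kcal/mol, is lower than that for the methyl member, -70.0 kcal/mol. The closing comparison is at the geometry's own level: the barrier in electronic energy above the separated molecules at B3LYP-D3(BJ)/def2-SVP in the gas phase for the bromo member, 7.5 kcal/mol, and that for the methyl member, 8.1 kcal/mol, are about the same.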